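`CCC[C:6]1=[C:9](C)[CH2:7][N:5]=[N:3][CH2:2]1`

A propyl group sits on C6 and a methyl group on C9, and these two carbons are joined by the double bond of the ring. C2 is attached to C6, C7 is attached to C9, and both are methylene carbons that carry no substituent. C2 is bonded to N3 and C7 to N5, and the two nitrogens are joined by a double bond. Going round the ring from N3, the atoms run C2, C6, C9, C7, N5. The ring counts six atoms. The reaction as drawn is `CCC[C:6]1=[C:9](C)[CH2:7][N:5]=[N:3][CH2:2]1>>CCC[C:6]([C:9](C)=[CH2:7])=[CH2:2].[N:5]#[N:3]`. The step drawn here, read from left to right, is a retro-Diels-Alder loss of dinitrogen from a 3,6-dihydropyridazine to a diene.

The two sides of the arrow show which bonds change. C7-N5 and C2-N3 break in the same step. N3-N5 rises to a triple bond, so the two nitrogens leave as a separate molecule of dinitrogen. C7-C9 and C6-C2 each rise to a double bond, and C9-C6 drops to a single bond. The carbon chain of the diene runs C7, C9, C6, C2, with the propyl group on C6 and the methyl group on C9. The two methylene carbons are the ends of that chain.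

The forecaster reasoned that C2 and C7 were both plain methylenes attached to a substituted alkene carbon. An alkyl group on the alkene should slightly stabilize the developing diene on either side. It thought the difference between propyl and methyl negligible for this purpose. The two carbon-nitrogen bonds should therefore stretch in step. The forecaster concluded that the ring would lose dinitrogen through a single transition state, with no intermediate and no second stage. The forecaster argued that the step would be strongly downhill because the nitrogen triple bond would form and the weak carbon-nitrogen bonds would be given up. A strongly downhill step should have a transition state that resembles the reactant and lies early. The forecaster expected the six-electron transition state to keep the barrier below that of a simple bond homolysis.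

The path can now be followed from the reactant end. Barriers are counted from the minimum at the reactant end of the path; unless something else is named they are given in electronic energy, in the gas phase, at B3LYP-D3(BJ)/def2-SVP. The bond orders are of Wiberg's kind, in the IAO basis.

How many stages does the path have? The blind forecast that the path would run in one stage holds: the path has a single stage. Where does its highest point lie? The transition state comes at 29% of the stretch of the path in which the bonds change. The atoms to look at there are the two methylene carbons and the two nitrogens bonded to them. At 29% of the stretch of the path in which the bonds change the electronic energy at B3LYP-D3(BJ)/def2-SVP in the gas phase is 12.0 kcal/mol above the minimum at the reactant end of the path, with C7-N5 at 1.85 Å (bond order 0.58), C2-N3 at 1.83 Å (0.59).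

How high is this saddle point? The calculation puts the climb at a barrier of 12.0 kcal/mol in electronic energy above the minimum at the reactant end of the path at B3LYP-D3(BJ)/def2-SVP in the gas phase. Beside it stands a barrier of 15.1 kcal/mol in electronic energy above the minimum at the reactant end of the path at ωB97M-V/def2-TZVP//B3LYP-D3(BJ)/def2-SVP in the gas phase. The blind forecast of 27.0 kcal/mol for the barrier in electronic energy above the minimum at the reactant end of the path at B3LYP-D3(BJ)/def2-SVP in the gas phase lies 15.0 kcal/mol over the calculated value.

Next comes the position of the saddle point on the path. The blind forecast that the transition state would be early holds: judged by how far the bond changes have come, the transition state is early.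

Do the two carbon-nitrogen bonds change together or one after the other? At the transition state, C7-N5 and C2-N3 are about equally far along. C7-N5 is half changed at 35% of the stretch of the path in which the bonds change. C2-N3 is half changed at 36% of that stretch. The blind forecast that the two bonds would change together along the path holds: along the path C7-N5 and C2-N3 change together.

Past the saddle point, the same two carbon-nitrogen bonds are the ones to read again, now on the side of the path that leads toward the diene and dinitrogen. At 77% of the stretch of the path in which the bonds change the electronic energy at B3LYP-D3(BJ)/def2-SVP in the gas phase is 11.2 kcal/mol below the minimum at the reactant end of the path, with C7-N5 at 2.33 Å (bond order 0.10), C2-N3 at 2.32 Å (0.11). At 77% of that stretch the path is not yet at its end: the energy there lies 19.0 kcal/mol above the minimum at the product end of the path. The calculation gives a reaction energy of -30.2 kcal/mol in electronic energy between the minima at the two ends of the path at B3LYP-D3(BJ)/def2-SVP in the gas phase. On the same geometries the more reliable ωB97M-V/def2-TZVP gives this step a reaction energy of -35.3 kcal/mol.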